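Which groups stand on the reacting atoms? The step as drawn reads `c1ccc(-c2ccccc2[C:5]2=[CH:3][C:4](=[O:8])[C:7](=[O:2])[O:9]2)nc1>>c1ccc(-c2ccccc2[C:5]([CH:3]=[C:4]=[O:8])=[O:9])nc1.[C-:7]#[O+:2]`.

The five-membered ring holds O9, C5, C3, C4 and C7. C7 is bonded to O9 and C4 and carries the carbonyl oxygen O2. C4 carries the carbonyl oxygen O8. C3 bears one hydrogen, and C5 carries a benzene ring with a pyridine ring on the neighbouring ring carbon.

As drawn, from left to right, this step is a loss of carbon monoxide from a furan-2,3-dione to an alpha-oxoketene.

Which bonds change? O9-C7 and C7-C4 break, and C7 leaves with O2 as carbon monoxide. O9-C5 rises to a double bond, and C7-O2 rises to a triple bond. C3-C5 drops to a single bond, and C4-C3 rises to a double bond.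

What should this cost? The forecaster reasoned that relief of the ring would help the step. It argued that the conjugated product and the great stability of carbon monoxide would help as well. The forecaster thought that the loss of two sigma bonds would stand against them, with one new pi bond and one triple bond in exchange. It concluded that the step would cost some energy overall. It reasoned that conjugation in the ketene product would develop late on the path and that this would keep the barrier from being lower.

How high is the barrier? The level is ωB97M-V/def2-TZVP//B3LYP-D3(BJ)/def2-SVP in the gas phase and the energies are given in electronic energy, unless something else is named; a barrier is counted from the reactant at its lowest located minimum. For the loss of carbon monoxide, the calculation gives a 28.3 kcal/mol barrier in electronic energy above the reactant at its lowest located minimum at ωB97M-V/def2-TZVP//B3LYP-D3(BJ)/def2-SVP in the gas phase. The blind forecast of 32.0 kcal/mol for the barrier in electronic energy above the reactant at its lowest located minimum at ωB97M-V/def2-TZVP//B3LYP-D3(BJ)/def2-SVP in the gas phase came out 3.7 kcal/mol too high.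

Does the count have a second starting point? That count yields a 28.3 kcal/mol barrier in electronic energy above the minimum at the reactant end of the path at ωB97M-V/def2-TZVP//B3LYP-D3(BJ)/def2-SVP in the gas phase.

What do other levels make of the same geometries? With the saddle point and the minima on both sides kept as optimised at B3LYP-D3(BJ)/def2-SVP, the barrier in electronic energy above the reactant at its lowest located minimum in the gas phase comes to 28.7 kcal/mol at B3LYP-D3(BJ)/def2-SVP, 27.4 kcal/mol at B3LYP-D3(BJ)/6-31G(d), 28.6 kcal/mol at M06-2X/6-311+G(d,p), 35.0 kcal/mol at PBE0-D3(BJ)/def2-SVP and 28.3 kcal/mol at ωB97M-V/def2-TZVP.

How does each level stand against the level of the geometries? In electronic energy in the gas phase, the change from B3LYP-D3(BJ)/def2-SVP to B3LYP-D3(BJ)/6-31G(d)//B3LYP-D3(BJ)/def2-SVP lowers the barrier, counted from the reactant at its lowest located minimum, by 1.3 kcal/mol. In electronic energy in the gas phase, the change from B3LYP-D3(BJ)/def2-SVP to M06-2X/6-311+G(d,p)//B3LYP-D3(BJ)/def2-SVP moves the barrier, counted from the reactant at its lowest located minimum, by 0.1 kcal/mol, which counts as about the same. In electronic energy in the gas phase, the change from B3LYP-D3(BJ)/def2-SVP to PBE0-D3(BJ)/def2-SVP//B3LYP-D3(BJ)/def2-SVP raises the barrier, counted from the reactant at its lowest located minimum, by 6.3 kcal/mol.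

What does a continuum solvent do to the climb? Going from the gas phase to a conductor-like polarizable continuum model of toluene at B3LYP-D3(BJ)/def2-SVP, in electronic energy, raises the barrier, counted from the reactant at its lowest located minimum, by 1.6 kcal/mol. With the second model of that solvent, going from the gas phase to the SMD (solvation model based on density) continuum model of toluene at B3LYP-D3(BJ)/def2-SVP, in electronic energy, raises the barrier, counted from the reactant at its lowest located minimum, by 2.9 kcal/mol. For the other solvent, going from the gas phase to a conductor-like polarizable continuum model of acetonitrile at B3LYP-D3(BJ)/def2-SVP, in electronic energy, raises the barrier, counted from the reactant at its lowest located minimum, by 2.9 kcal/mol. The second model of it adds one more figure: going from the gas phase to the SMD (solvation model based on density) continuum model of acetonitrile at B3LYP-D3(BJ)/def2-SVP, in electronic energy, raises the barrier, counted from the reactant at its lowest located minimum, by 4.2 kcal/mol.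

Where does the step lead? The path ends with a reaction energy of 12.6 kcal/mol in electronic energy between the minima at the two ends of the path at ωB97M-V/def2-TZVP//B3LYP-D3(BJ)/def2-SVP in the gas phase. It also carries a reaction energy of 19.0 kcal/mol in electronic energy between the minima at the two ends of the path at B3LYP-D3(BJ)/def2-SVP in the gas phase. The step has a reaction energy of 14.5 kcal/mol in electronic energy between the separate, relaxed molecules of the two sides at ωB97M-V/def2-TZVP//B3LYP-D3(BJ)/def2-SVP in the gas phase. The blind forecast of 6.0 kcal/mol for the reaction energy in electronic energy between the separate, relaxed molecules of the two sides at ωB97M-V/def2-TZVP//B3LYP-D3(BJ)/def2-SVP in the gas phase came out 8.5 kcal/mol too low.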